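Notes to self, reading the drawing before anything else: `[CH2:7]=[N+:2]=[N-:8].Fc1c(F)c(F)c([C:3]#[CH:4])c(F)c1F>>Fc1c(F)c(F)c([C:3]2=[CH:4][CH2:7][N:2]=[N:8]2)c(F)c1F`. In `[CH2:7]=[N+:2]=[N-:8]`, C7 is the carbon end and N8 the terminal nitrogen. C7 forms a new bond to C4, the alkyne carbon that carries hydrogen. N8 closes onto C3, the alkyne carbon that carries the aryl ring. The product ring holds five atoms: C3, C4, C7, N2 and N8. The second member has the same dipole but takes `[CH:4]#[C:3]c1ccc(C(=O)OC)cc1` in place of `[CH:4]#[C:3]c1c(F)c(F)c(F)c(F)c1F`. The one change is the group on C3, pentafluorophenyl in one member and 4-(methoxycarbonyl)phenyl in the other. It sits directly on an atom that gains a bond, and one atom away from C4, which gains a bond too.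

The forecaster reasoned that the dipole would be the electron-rich partner. It argued that the barrier would depend on how well the aryl group pulls density out of the triple bond. The ester group was expected to carry charge arriving at C3 through the ring and out to its oxygen. The forecaster thought the pentafluorophenyl ring would pull mainly through the sigma framework. Its fluorines were expected to give some pi density back to the ring. The two ortho fluorines should also repel the approaching N8 mildly. The forecaster concluded that the 4-(methoxycarbonyl)phenyl member would have the lower barrier. It also guessed a figure for the gap between the two.

The level is ωB97M-V/def2-TZVP//B3LYP-D3(BJ)/def2-SVP in the gas phase and the energies are given in electronic energy, unless something else is named; a barrier is counted from the separated molecules. On which member comes out on top, the blind forecast that the 4-(methoxycarbonyl)phenyl member would have the lower barrier does not hold: the barrier in electronic energy above the separated molecules at ωB97M-V/def2-TZVP//B3LYP-D3(BJ)/def2-SVP in the gas phase for the pentafluorophenyl member, 13.9 kcal/mol, is lower than that for the 4-(methoxycarbonyl)phenyl member, 15.9 kcal/mol. The blind forecast of 1.5 kcal/mol for the gap by which the 4-(methoxycarbonyl)phenyl member would lie below the other, both barriers taken in electronic energy above the separated molecules at ωB97M-V/def2-TZVP//B3LYP-D3(BJ)/def2-SVP in the gas phase, came out 3.5 kcal/mol too large. Member against member, the barrier in electronic energy above the separated molecules at ωB97M-V/def2-TZVP//B3LYP-D3(BJ)/def2-SVP in the gas phase of the 4-(methoxycarbonyl)phenyl member lies 2.0 kcal/mol above that of the pentafluorophenyl member.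

Now the two transition states. The charges are IAO charges and the bond orders are of Wiberg's kind, in the IAO basis, at B3LYP-D3(BJ)/def2-SVP. The group stands on C3, and the bond to ask about next is N8-C3. N8-C3 at the transition state of the 4-(methoxycarbonyl)phenyl member, 2.56 Å, is longer than that bond at the transition state of the pentafluorophenyl member, 2.52 Å. Then the other new bond and the remaining reacting atoms. The two members are about the same in the C7-C4 distance, the charge on C7, the charge on N8 and the charge on C3, all at the transition state. C4 is the atom to look at separately. The charge on C4 at the transition state of the pentafluorophenyl member, -0.19 e, is more positive than that at the transition state of the 4-(methoxycarbonyl)phenyl member, -0.22 e.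

Next, how evenly the two new bonds come along within each member. At the transition state of the pentafluorophenyl member, N8-C3 is less advanced than C7-C4. C7-C4 is further along than N8-C3 at the transition state of the 4-(methoxycarbonyl)phenyl member. As for the place on the path, the transition state is early in both members.

Where does the step end? The reaction energy in electronic energy between the separate, relaxed molecules of the two sides at ωB97M-V/def2-TZVP//B3LYP-D3(BJ)/def2-SVP in the gas phase for the 4-(methoxycarbonyl)phenyl member, -58.0 kcal/mol, is lower than that for the pentafluorophenyl member, -56.8 kcal/mol.

One last look at the two barriers. The barrier in electronic energy above the separated molecules at B3LYP-D3(BJ)/def2-SVP in the gas phase for the pentafluorophenyl member, 10.2 kcal/mol, is lower than that for the 4-(methoxycarbonyl)phenyl member, 11.7 kcal/mol.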